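The forecaster thought first of a carbon holding two nitrogens, and it reasoned that the step would hand a saturated alkyl carbon from one nitrogen to the other. The reactant is `C[N:3](N)[CH:1](C)[NH:2][CH2:4]C`, and the products are `[H]/[N:2]=[CH:1]\C` and `C[N:3](N)[CH2:4]C`. As drawn, C1 is bonded to both N3 and N2, and N2 bears the ethyl group through C4. Between reactant and products C4-N3 forms, C4-N2 breaks, C1-N3 breaks, and C1-N2 rises to a double bond. The reacting atoms C1, N3, C4 and N2 make up a ring of four atoms at the transition state.

The forecaster reasoned that an alkyl group should migrate poorly in such a ring. It thought that C4 would have to bind both nitrogens at once in a five-coordinate arrangement, and that the ring angles would lie away from those a tetrahedral carbon prefers. The forecaster argued that some help could come from the electrons of the breaking C1-N3 bond feeding the growing double bond, and that the amino group on N3 should make N3 the keener nucleophile toward C4. In the forecaster's view this help would not make the step easy, and the barrier was expected to be of the kind met in four-centre alkyl shifts. The forecaster pictured both breaking bonds as about equally stretched at the saddle point. It expected C1-N3 to be the slightly shorter of the two, because it thought that imine formation would stabilise partial cleavage there. With making and breaking thought to be in balance, the forecaster concluded that the transition state would be central.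

The saddle point and the energies are the RGD1 data set's: electronic energies at B3LYP-D3/TZVP in the gas phase, each side as the set optimised it, each molecule on its own. The set assigned the saddle point to this reaction with a trained classifier and reports no path followed from it at a DFT level. Bond orders (Wiberg, IAO basis) and IAO charges are ours, at B3LYP-D3(BJ)/def2-SVP on the set's geometries.

The geometry of the four-membered ring comes before the energies. At the ethyl carbon, the optimised saddle point has C4-N2 measuring 2.29 Å at the transition state. For this bond, the forecast of 2.05 Å for C4-N2 is 0.24 Å shorter than the calculated value. The new contact of the same carbon is described by C4-N3 measuring 2.11 Å. At the other side of the ring, the bond from the aminal carbon to the hydrazine nitrogen appears as C1-N3 measuring 1.55 Å. The forecast of 1.95 Å for C1-N3 is 0.40 Å longer than the calculated value. Set side by side, C4-N2 at the transition state, 2.29 Å, is longer than C1-N3, 1.55 Å.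

The bond orders address how far each bond has changed. The ethyl carbon carries a C4-N2 bond order of 0.42 at the transition state and a C4-N3 bond order of 0.41. The bonds at C1 show a C1-N3 bond order of 0.83 and a C1-N2 bond order of 1.16. Expressed as shares, C4-N2 stands at 58% of its change in bond order, and C1-N3 stands at 15% of its change in bond order. For the forming bond, C4-N3 stands at 41% of its change in bond order. At the transition state, C4-N2 is further along than C1-N3. Over the whole ring, the three forming and breaking bonds have made 38% of their change in bond order on average at the transition state, and the calculation assigns a synchronicity of 0.69 at the transition state. On the position of the saddle point between the two sides: the blind forecast that the transition state would be central does not hold: the transition state is early.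

The energies remain. The two products together stand at a reaction energy of 14.3 kcal/mol. The back reaction faces a reverse barrier of 67.5 kcal/mol above the separate products. In the forward direction the computed saddle point gives a barrier of 81.7 kcal/mol above the reactant. Against this height, the blind forecast of 58.0 kcal/mol for the barrier lies 23.7 kcal/mol under the calculated value.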